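Start with what sits on the reacting atoms in `CC(C)c1ccc(/[N:2]=[C:4](\C)[N:7]=[N+:9]=[N-:3])cc1>>CC(C)c1ccc(-[n:2]2[c:4](C)[n:7][n:9][n:3]2)cc1`. You see that N2 carries a phenyl ring, and that ring bears an isopropyl group at the para position. C4 carries a methyl group, and through N7 it also carries the azide group. What sits on N7, N9 and N3? Nothing beyond their neighbours in the chain: these three nitrogens hold no substituent on either side of the arrow.

As drawn, from left to right, this step is an azide-tetrazole ring closure.

What changes, atom by atom? Take the left-hand molecule. Read it as an open chain of five atoms, in the order N2, C4, N7, N9, N3. N2 and C4 are joined by a double bond, and C4 and N7 by a single bond. N7, N9 and N3 make up the azide group, drawn with a formal positive charge on N9 and a formal negative charge on N3.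

Which atoms meet? The two ends of that chain: N2, which holds the phenyl ring, and N3, the terminal nitrogen of the azide group. N2-N3 forms, and it is the one new bond of this step. Does anything break? You can check the chain link by link: every link on the left is still there on the right. C4-N7 rises to a double bond. N2-C4 drops to a single bond, and so does N7-N9.

Now the right-hand molecule. It has a five-membered ring of four nitrogens and one carbon, and it is drawn with no formal charges. And the substituents? N2 keeps its phenyl ring with the isopropyl group, and it is now a ring atom. C4 keeps its methyl group, and it is the one carbon of the new ring. The bond from N2 to the phenyl ring and the bond from C4 to the methyl group are single bonds on both sides of the arrow. One molecule goes in, one comes out, and both hold the same atoms.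

A bond's progress is the share made of its change in Wiberg bond order from end to end of the path; the energies, electronic, in the gas phase, at B3LYP-D3(BJ)/def2-SVP, count from the minimum at the reactant end of the path. The barrier comes to 13.9 kcal/mol, the reaction energy to -12.5 kcal/mol. The saddle point has N2-N3 at 2.17 Å (bond order 0.32). The forming bond has come 24% of its way at the saddle point; the 382 steps of its class computed alike show a median of 36%, eight of ten between 23% and 39%: this step lies at the lower edge of that span, within a point of its end. These steps split at their median reaction energy, +0.9 kcal/mol: the half with the lower reaction energies has its saddle points at a median of 25%, the other half at 38%: in this class the bonds have come less far at the saddle points of the steps with the lower reaction energies; this step is of the half with the lower reaction energies. Its class beside two others computed alike, in the order of their median reaction energies; each gives that median and the median of how far the bonds have come at the saddle points: 273 steps of the kind a 1,3-dipolar cycloaddition of a nitrile imine to an alkene: -56.0 kcal/mol, 23%; 45 steps of the kind a 1,3-dipolar cycloaddition of an azimine to an alkene: -26.9 kcal/mol, 39%; this step's own class, 382 steps: +0.9 kcal/mol, 36%. On a next step of this step's class allow for 13 points to either side of the class's median: eight of ten or more of its steps lie within that; less far the lower that next step's reaction energy. At the more reliable ωB97M-V/def2-TZVP the median reaction energy for this step's class would be about -5 kcal/mol in place of +0.9 kcal/mol, so over half of the steps counted for it are downhill, not uphill.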